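How high is the barrier of this step, and which number should I quote as the barrier?

Let us look at the drawing before any number: `CCC[C:3]1=[C:11](C)[CH2:4][CH:10]=[CH:7][CH2:5]1>>CCC[c:3]1[c:11](C)[cH:4][cH:10][cH:7][cH:5]1.[H][H]`. The reactant has one six-membered carbon ring. A propyl group sits on C3 and a methyl group on C11, and these two carbons share a double bond. C3 is bonded to C5, and C11 is bonded to C4. So each alkyl-bearing carbon stands next to a saturated ring carbon. C4 carries H4, C5 carries H5, and neither of those two carbons bears an alkyl group. The second double bond of the ring is C7-C10. As drawn, H4-C4 breaks, C5-H5 breaks and H4-H5 forms.

The step drawn here, read from left to right, is a loss of dihydrogen from a cyclohexa-1,4-diene to an arene.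

From the structures one would expect H4 and H5 to leave in one cyclic movement. The forecaster reasoned that flattening the ring and bringing the two hydrogens within bonding distance would cost energy, but it was mistaken about the flattening: such a ring is already nearly planar and must fold into a boat for the hydrogens to meet. It thought that the propyl and methyl groups should change the barrier only marginally. The forecaster judged that losing H4-C4 and C5-H5 would be repaid by H4-H5 and the gain of the arene ring. It concluded that the alkyl groups would tip a near balance slightly downhill.

Now for figures, and for the convention behind them. What follows is electronic energy at ωB97M-V/def2-TZVP on geometries from B3LYP-D3(BJ)/def2-SVP in the gas phase wherever nothing else is named, with each barrier counted from the reactant at its lowest located minimum. For the saddle point of this step, the calculation arrives at a barrier of 49.0 kcal/mol in electronic energy above the reactant at its lowest located minimum at ωB97M-V/def2-TZVP//B3LYP-D3(BJ)/def2-SVP in the gas phase. The blind forecast of 48.0 kcal/mol for the barrier in electronic energy above the reactant at its lowest located minimum at ωB97M-V/def2-TZVP//B3LYP-D3(BJ)/def2-SVP in the gas phase lies 1.0 kcal/mol under the calculated value and counts as a hit.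

That is one number of several, so let us walk through the kinds of energy. Zero-point motion comes next, with a barrier of 44.4 kcal/mol in electronic energy with zero-point energy above the reactant at its lowest located minimum at ωB97M-V/def2-TZVP//B3LYP-D3(BJ)/def2-SVP in the gas phase. Enthalpy brings a barrier of 43.9 kcal/mol in enthalpy above the reactant at its lowest located minimum at ωB97M-V/def2-TZVP//B3LYP-D3(BJ)/def2-SVP in the gas phase.

The free energy of activation is the free energy of the saddle point minus that of the reactant. The harmonic treatment yields a barrier of 44.6 kcal/mol in free energy (harmonic, 1 atm) above the reactant at its lowest located minimum at ωB97M-V/def2-TZVP//B3LYP-D3(BJ)/def2-SVP in the gas phase. Treating the low modes differently yields a barrier of 44.7 kcal/mol in free energy (low modes after Grimme, 1 atm) above the reactant at its lowest located minimum at ωB97M-V/def2-TZVP//B3LYP-D3(BJ)/def2-SVP in the gas phase. The other standard state brings a barrier of 44.6 kcal/mol in free energy (harmonic, 1 M) above the reactant at its lowest located minimum at ωB97M-V/def2-TZVP//B3LYP-D3(BJ)/def2-SVP in the gas phase. Its counterpart for the low modes is a barrier of 44.7 kcal/mol in free energy (low modes after Grimme, 1 M) above the reactant at its lowest located minimum at ωB97M-V/def2-TZVP//B3LYP-D3(BJ)/def2-SVP in the gas phase.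

Now keep the geometries and change the method. The barrier in electronic energy above the reactant at its lowest located minimum in the gas phase, always with the saddle point and the minima on both sides as optimised at B3LYP-D3(BJ)/def2-SVP, comes to 45.3 kcal/mol at B3LYP-D3(BJ)/def2-SVP, 47.8 kcal/mol at B3LYP-D3(BJ)/6-31G(d), 49.8 kcal/mol at M06-2X/6-311+G(d,p), 45.4 kcal/mol at PBE0-D3(BJ)/def2-SVP and 49.0 kcal/mol at ωB97M-V/def2-TZVP. Measured against the geometry's own method, each entry has its shift. Going from B3LYP-D3(BJ)/def2-SVP to B3LYP-D3(BJ)/6-31G(d)//B3LYP-D3(BJ)/def2-SVP, in electronic energy in the gas phase, raises the barrier, counted from the reactant at its lowest located minimum, by 2.5 kcal/mol. Going from B3LYP-D3(BJ)/def2-SVP to M06-2X/6-311+G(d,p)//B3LYP-D3(BJ)/def2-SVP, in electronic energy in the gas phase, raises the barrier, counted from the reactant at its lowest located minimum, by 4.5 kcal/mol. Going from B3LYP-D3(BJ)/def2-SVP to PBE0-D3(BJ)/def2-SVP//B3LYP-D3(BJ)/def2-SVP, in electronic energy in the gas phase, moves the barrier, counted from the reactant at its lowest located minimum, by 0.1 kcal/mol, which counts as about the same.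

Continuum solvent comes last. Going from the gas phase to a conductor-like polarizable continuum model of toluene at B3LYP-D3(BJ)/def2-SVP, in electronic energy, moves the barrier, counted from the reactant at its lowest located minimum, by 0.2 kcal/mol, which counts as about the same. With the second model for that solvent, going from the gas phase to the SMD (solvation model based on density) continuum model of toluene at B3LYP-D3(BJ)/def2-SVP, in electronic energy, moves the barrier, counted from the reactant at its lowest located minimum, by 0.1 kcal/mol, which counts as about the same. Turning to the other solvent, going from the gas phase to a conductor-like polarizable continuum model of acetonitrile at B3LYP-D3(BJ)/def2-SVP, in electronic energy, moves the barrier, counted from the reactant at its lowest located minimum, by 0.4 kcal/mol, which counts as about the same. Its second model completes the set: going from the gas phase to the SMD (solvation model based on density) continuum model of acetonitrile at B3LYP-D3(BJ)/def2-SVP, in electronic energy, moves the barrier, counted from the reactant at its lowest located minimum, by 0.1 kcal/mol, which counts as about the same.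

Finally, where does the step lead? The path ends with a reaction energy in electronic energy between the minima at the two ends of the path at ωB97M-V/def2-TZVP//B3LYP-D3(BJ)/def2-SVP in the gas phase that comes to -0.3 kcal/mol. The geometry's own method has a reaction energy in electronic energy between the minima at the two ends of the path at B3LYP-D3(BJ)/def2-SVP in the gas phase that comes to -2.7 kcal/mol. The separated products show a reaction energy in electronic energy between the separate, relaxed molecules of the two sides at ωB97M-V/def2-TZVP//B3LYP-D3(BJ)/def2-SVP in the gas phase that comes to 0.7 kcal/mol. The blind forecast of -1.0 kcal/mol for the reaction energy in electronic energy between the separate, relaxed molecules of the two sides at ωB97M-V/def2-TZVP//B3LYP-D3(BJ)/def2-SVP in the gas phase lies 1.7 kcal/mol under the calculated value and counts as a hit.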